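Here is the problem on our whiteboard: `C=[C:5](OC=O)[C:2](=O)[NH2:7]>>O=[C:2]=[NH:7].C=[CH:5]OC=O`. We want the height of the barrier above the reactant and the position of the transition state between the two sides. The convention for the answer comes next. The saddle point and the energies are the RGD1 data set's: electronic energies at B3LYP-D3/TZVP in the gas phase, each side as the set optimised it, each molecule on its own. The set assigned the saddle point to this reaction with a trained classifier and reports no path followed from it at a DFT level. Bond orders (Wiberg, IAO basis) and IAO charges are ours, at B3LYP-D3(BJ)/def2-SVP on the set's geometries.

We read the structures. In the reactant, C5 carries a terminal methylene group, a formate ester oxygen and the amide carbon C2; N7 sits on C2 and bears H7. In the products, C2 and N7 belong to one molecule and C5 holds the former H7 in the other. So C2-C5 breaks, N7-H7 breaks, and C5-H7 forms. The atoms C5, C2, N7 and H7 close a ring of four atoms at the transition state.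

Where does H7 sit between its two partners, and how stretched is the carbon-carbon bond? The optimised saddle point has C5-H7 at 1.36 Å and N7-H7 at 1.36 Å and C2-C5 at 1.92 Å at the transition state. How much bonding remains in each? We find a C5-H7 bond order of 0.40, an N7-H7 bond order of 0.36 and a C2-C5 bond order of 0.43. What does the bond inside the departing fragment look like? It shows a C2-N7 bond order of 1.52.

How far has the whole set of bonds come? In the calculation, the three forming and breaking bonds have made 52% of their change in bond order on average, and the saddle point is central.

How high is the climb? The calculation gives a barrier above the reactant that comes to 75.2 kcal/mol. And the reaction energy? The computed result is an 11.9 kcal/mol reaction energy. And the way back? It has a reverse barrier above the separate products that comes to 63.3 kcal/mol.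

In short: a barrier of 75.2 kcal/mol above the reactant at B3LYP-D3/TZVP; a central transition state.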